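The chlorinated benzene ring, the sulfur ring with its isopropenyl group, and the benzene and tosyl group around ruthenium all stay intact on both sides of this step. We write the step on the board: `C=C(C)[C@H]1C[C:1](=[O:2])c2cc(Cl)ccc2S1.[RuH:4]<-1<-2<-3<-4<-5<-6(<-[cH]7[cH]5[cH]4[cH]1[cH]3[cH]27)[N](CC[NH2:3]6)S(c1ccc(cc1)C)(=O)=O>>C=C(C)[C@H]1C[C@@H:1]([OH:2])c2cc(Cl)ccc2S1.[Ru:4]1<-2<-3<-4<-5<-6([N](S(c7ccc(cc7)C)(=O)=O)CC[NH:3]1)<-[cH]1[cH]6[cH]2[cH]3[cH]5[cH]41`. An arrow in the drawing shows a ligand atom that lends electrons to the metal, and arrows from neighbouring carbons stand together for one side-on hold. OrbMol v2 (a neural network potential) supplied both energies and geometries. We begin on the metal side. At the start Ru4 carries benzene and a tosylated ethylenediamine, and the drawing puts H4 on Ru4 and H3 on N3, while the other nitrogen of the diamine carries the tosyl group. On the organic side, C1 is a ketone carbon, doubly bonded to O2 and joined to the chlorinated benzene ring. The change drawn is a transfer of two hydrogens, one from ruthenium and one from nitrogen, to a carbonyl group. In the end structure, C1 carries the former H4 and O2 carries the former H3, which gives a secondary alcohol with a drawn configuration at C1, and Ru4 has lost its hydride. In the drawing C1-H4 and O2-H3 form, and Ru4-H4 and N3-H3 break.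

The drawing leaves us several questions. Do the two partners stay apart at the ends of the step? How does the aromatic ring on C1 sit relative to the benzene on Ru4? How far has each hydrogen travelled at the top of the path, and do both travel in one event? What does the step cost?

We take the ends first. At the start and at the end the two drawn molecules form a single complex. The aromatic ring on C1 faces the ring ligand of Ru4, and the opposite arrangement was not computed. No bond lengths are given for the start and the end, as too few were checked.

Now we turn to the saddle point and follow the hydride and the proton in turn. At the transition state the hydride lies nearer to carbon than to the metal but still bridges both, and the proton is on the move. C1-H4 reads 1.20 Å at the transition state, and at the saddle point Ru4-H4 reads 2.00 Å. O2-H3 stands at 1.33 Å in the transition structure, and N3-H3 is 1.18 Å at the saddle point. We add the two bonds that link the moving hydrogens to the frame. O2-C1 measures 1.33 Å in the transition structure, and at the transition state Ru4-N3 stands at 2.09 Å. We then read the two angles at the moving hydrogens. The angle Ru4-H4-C1 measures 145° at the saddle, and at the transition state the angle N3-H3-O2 comes to 167°. A stop on the way, at an ion pair in which only the hydride has moved, is not ruled out by this method, and it would mean a second saddle point.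

OrbMol v2 imitates ωB97M-V/def2-TZVPD, and a small network trained at that level on similar steps corrected its electronic energies. We now write the energies of the three points on the board. The zero is the first minimum, with gas-phase electronic energy. The step faces an activation barrier of 16.6 kcal/mol. Just one starting conformer and arrangement of the partners was followed. The end lies 5.8 kcal/mol above the start, and that leaves 10.8 kcal/mol for the reverse step. Zero-point energy is left out of the electronic energies, and a hydrogen moves in this step.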